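Put yourself where the forecaster stood. You have the structures and the list of bonds that change, and you have no number from the calculation. Here is the step: `C=C(C(c1c(cc(O[C@@H]([C:9](=O)[O-:8])C)cc1)Br)=O)C.[CH2:6](c1ccc(cc1)F)[Br:3]>>c1(ccc(O[C@H](C)[C:9](=O)[O:8][CH2:6]c2ccc(cc2)F)cc1Br)C(C(C)=C)=O.[Br-:3]`. In kind, the step is a displacement of halide from an alkyl halide by a carboxylate.

What can you read off the drawing? The substrate carries a carboxylate group, with the negative charge drawn on O8, which is bonded to C9. The fluorobenzyl bromide has Br3 on its methylene carbon C6. O8-C6 forms and C6-Br3 breaks, so the product is an ester and bromide stands apart as the anion. The ketone, the ring bromine and the stereocentre of the substrate are drawn the same on both sides.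

How high should the barrier be? The forecaster reasoned that the attraction between the charged partner and the neutral one would do nothing to lower it. The forecaster judged the carboxylate a moderate nucleophile because its charge would be spread over two oxygens. It expected the aryloxy group next to the carboxylate to weaken it slightly further. Against this, the forecaster expected the ring at C6 to help, because its pi system could overlap with a p-like orbital at C6. It expected bromide to be a good leaving group. From these the forecaster guessed a figure for the barrier.

And the bond lengths? The forecaster reasoned that substitution at a benzylic carbon tends to be loose, so both partial bonds should be rather long. It guessed one length for each bond.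

Now turn to the calculation. The coordinates and energies rest on OrbMol v2, a neural network potential. Energies are gas-phase electronic energy, counted from the partners' complex, unless said otherwise. How high is the barrier, then? The step faces a barrier of 12.9 kcal/mol. The blind forecast of 13.0 kcal/mol for the barrier ended up 0.1 kcal/mol too high. The barrier rests on a single starting conformer.

Where does the charge go? GFN2-xTB provided both the charges and the Wiberg bond orders. The substrate has given up charge at the transition state, and the fluorobenzyl bromide has taken up charge at the saddle point.

Look next at the bonds around the reacting centre. The optimised structure shows O8-C6 with a bond order of 0.27 in the transition structure, C6-Br3 with a bond order of 0.51 and C9-O8 with a bond order of 1.40. Across C6 you find O8-C6-Br3 at 165° in the transition state.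

What about the lengths? For the new bond, the saddle point shows O8-C6 of length 2.08 Å in the transition state. The guess of 2.02 Å for O8-C6 turned out 0.06 Å too short. The product has O8-C6 of length 1.46 Å at the path's end.

And the bond that breaks? The reactant has C6-Br3 measuring 1.99 Å at the path's reactant end, and the saddle point has C6-Br3 measuring 2.47 Å at the saddle point. The forecast of 2.38 Å for C6-Br3 lay 0.09 Å too short. The potential mimics ωB97M-V in def2-TZVPD.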